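In `n1c(O[C@H](C(c2ccccc2)(Cc2ccccc2)c2ccccc2)[C:3]([O-:6])=O)nc(C)cc1C.C[CH2:8][Br:2]>>C(Cc1ccccc1)([C@H]([C:3]([O:6][CH2:8]C)=O)Oc1nc(cc(n1)C)C)(c1ccccc1)c1ccccc1.[Br-:2]` the substrate stands on the left, and its reacting oxygen O6 bears the negative charge of a carboxylate group. O6 is bonded to C3, which also carries a second oxygen and is joined to a stereocentre. That stereocentre holds a hydrogen, an ether oxygen linked to a dimethylpyrimidine ring, and a quaternary carbon with two phenyl groups and a benzyl group. In the bromoethane, C8 is a methylene carbon between a methyl group and Br2.

Between the two sides O6-C8 forms and C8-Br2 breaks, and bromide is the second product. In kind, the step is an SN2 attack on an alkyl halide by a carboxylate. How high is the barrier of this step, in which kind of energy, and counted from what?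

For a first answer, counting starts at the separated molecules, with gas-phase electronic energy, unless noted. Both geometries and energies were produced by OrbMol v2 (a neural network potential). This step has a barrier that comes to 2.1 kcal/mol in electronic energy above the separate molecules. The path was traced from one starting conformer.

What does a change in the kind of energy do to that figure? The treatment of low modes after Grimme gives each vibration an entropy between that of a harmonic oscillator and that of a free rotor, closer to the rotor the softer the vibration, while zero-point energy and enthalpy stay harmonic. The free-energy count gives the step a barrier that comes to 15.3 kcal/mol in free energy (low modes after Grimme, at 298 K and 1 atm) above the isolated molecules. Set side by side, free energy instead of electronic energy lifts the barrier counted from the separated molecules by 13.2 kcal/mol.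

Which zero stands under these figures? The substrate and the bromoethane can be taken apart from one another, as so far, or as a pair in contact. The pair as zero gives this same saddle point a barrier that comes to 16.6 kcal/mol in electronic energy above the complex of both partners. Between the two zeros, from the complex of both partners the electronic barrier is 14.5 kcal/mol higher than from the isolated molecules. In free energy the pair gives a barrier that comes to 16.9 kcal/mol in free energy above the complex of both partners. The potential imitates ωB97M-V with def2-TZVPD.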